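`COc1ccc([C:6]2=[C:2](Cl)[C@@H:4]3CC[C@H:5]2[C:9]3=[O:7])cc1`

Start at the carbonyl carbon C9, which carries O7 and is joined to two ring carbons, C4 and C5. Each of these two carries one hydrogen. C4 stands next to C2, which bears the chlorine, and C5 stands next to C6, which bears the methoxyphenyl group. C2 and C6 are joined by a double bond, and a chain of two methylene groups links C4 to C5. The skeleton thus holds a six-membered ring, and the carbonyl group stands across that ring as a one-atom bridge.

The reaction as drawn is `COc1ccc([C:6]2=[C:2](Cl)[C@@H:4]3CC[C@H:5]2[C:9]3=[O:7])cc1>>COc1ccc([C:6]2=[CH:5]CC[CH:4]=[C:2]2Cl)cc1.[C-:9]#[O+:7]`. Two bonds break, C4-C9 and C5-C9, and C9 goes off with O7 as carbon monoxide. C4-C2 rises to a double bond, C6-C5 rises to a double bond, C9-O7 rises to a triple bond, and C2-C6 drops to a single bond. The ring that remains has six members. The chlorine stays on C2 and the methoxyphenyl group stays on C6.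

The step drawn here, read from left to right, is a cheletropic loss of carbon monoxide from a cyclic ketone to a diene.

For the numbers that come, unless the sentence names something else, read every energy as electronic energy at B3LYP-D3(BJ)/def2-SVP in the gas phase and every barrier as measured from the minimum at the reactant end of the path. For the bonds, the charges are IAO charges and the bond orders are of Wiberg's kind, in the IAO basis. As for the shape of the profile, the path runs in one stage.

What lengths and bond orders do C4-C9 and C5-C9 have at the opening point of the stretch in which they change, and at what energy? The point at 4% of the stretch of the path in which the bonds change has an electronic energy at B3LYP-D3(BJ)/def2-SVP in the gas phase of 11.9 kcal/mol above the minimum at the reactant end of the path, with 1.67 Å for C4-C9 (bond order 0.82), 1.59 Å for C5-C9 (0.88).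

The atom to keep in view is C9, with its two links to the ring.

Where does the transition state lie? The transition state lies at 50% of the stretch of the path in which the bonds change.

How high does it stand? The climb comes out as a barrier that comes to 37.2 kcal/mol above the minimum at the reactant end of the path, in electronic energy at B3LYP-D3(BJ)/def2-SVP in the gas phase. Beside it stands a barrier that comes to 39.4 kcal/mol above the minimum at the reactant end of the path, in electronic energy at ωB97M-V/def2-TZVP//B3LYP-D3(BJ)/def2-SVP in the gas phase.

How far have the two breaking bonds come at that saddle point? At the transition state the two breaking bonds stand, on average, at 57% of their change in bond order; under 40% counts as early and over 60% as late, so it is central; the per cent of the stretch measures something else, the place on the way.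

What remains of C4-C9 and C5-C9 at the close of the stretch, and how high does that point stand? The point at 100% of the stretch of the path in which the bonds change has an electronic energy at B3LYP-D3(BJ)/def2-SVP in the gas phase of 21.5 kcal/mol above the minimum at the reactant end of the path, with 2.69 Å for C4-C9 (bond order 0.05), 2.62 Å for C5-C9 (0.05). The point at 100% of that stretch is not the path's end: its energy stands 10.0 kcal/mol above the minimum at the product end of the path. The step as drawn carries a reaction energy that comes to 11.5 kcal/mol between the minima at the two ends of the path, in electronic energy at B3LYP-D3(BJ)/def2-SVP in the gas phase.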